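`COC[C@H:8](C)[CH2:1][O:7][C:6](C)=[O:2]`

C8 bears a methyl group, a methoxymethyl group and H8, and its neighbour C1 is a methylene carrying O7 of the acetate group. The step as drawn is `COC[C@H:8](C)[CH2:1][O:7][C:6](C)=[O:2]>>COC[C:8](C)=[CH2:1].C[C:6](=[O:7])[OH:2]`. The step drawn here, read from left to right, is an ester pyrolysis (syn elimination of an acid from a carboxylic or carbonic ester).

Which bonds change? The H8-O2 bond forms, H8-C8 breaks and C1-O7 breaks. C8-C1 rises to a double bond, O7-C6 rises to a double bond and C6-O2 drops to a single bond. The reacting atoms form a ring of six atoms at the transition state.

What would one expect from these structures alone? The forecaster expected C1-O7 to be broken further than H8-O2 was formed at the saddle point, leaving slight positive charge on C1. That primary carbon should stabilise the charge poorly and would keep the barrier on the higher side. The forecaster reasoned that the step would trade a carbon-oxygen single bond and a carbon-hydrogen bond for an oxygen-hydrogen bond and the pi part of a carbon-carbon double bond. It expected the products to lie above the ester, with the disubstituted alkene helping a little.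

How high is the barrier, then? What follows is electronic energy at ωB97M-V/def2-TZVP on geometries from B3LYP-D3(BJ)/def2-SVP in the gas phase wherever nothing else is named, with each barrier counted from the reactant at its lowest located minimum. The calculation arrives at a barrier in electronic energy above the reactant at its lowest located minimum at ωB97M-V/def2-TZVP//B3LYP-D3(BJ)/def2-SVP in the gas phase that comes to 54.1 kcal/mol. The blind forecast of 42.0 kcal/mol for the barrier in electronic energy above the reactant at its lowest located minimum at ωB97M-V/def2-TZVP//B3LYP-D3(BJ)/def2-SVP in the gas phase was 12.1 kcal/mol too low.

What happens to that number as other kinds of energy replace the bare electronic one? Zero-point energy brings a barrier in electronic energy with zero-point energy above the reactant at its lowest located minimum at ωB97M-V/def2-TZVP//B3LYP-D3(BJ)/def2-SVP in the gas phase that comes to 49.1 kcal/mol. The enthalpy of activation is the enthalpy of the saddle point minus that of the reactant, with zero-point and thermal energy added to the electronic energy of each. In enthalpy the step shows a barrier in enthalpy above the reactant at its lowest located minimum at ωB97M-V/def2-TZVP//B3LYP-D3(BJ)/def2-SVP in the gas phase that comes to 49.3 kcal/mol. Free energy brings a barrier in free energy (harmonic, 1 M) above the reactant at its lowest located minimum at ωB97M-V/def2-TZVP//B3LYP-D3(BJ)/def2-SVP in the gas phase that comes to 47.8 kcal/mol. The treatment of the low modes leads to a barrier in free energy (low modes after Grimme, 1 M) above the reactant at its lowest located minimum at ωB97M-V/def2-TZVP//B3LYP-D3(BJ)/def2-SVP in the gas phase that comes to 48.5 kcal/mol.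

Does the level of theory move the barrier? On the geometries optimised at B3LYP-D3(BJ)/def2-SVP, the saddle point's and those of the minima on both sides, the barrier in electronic energy above the reactant at its lowest located minimum in the gas phase comes to 50.0 kcal/mol at B3LYP-D3(BJ)/def2-SVP, 57.0 kcal/mol at M06-2X/6-311+G(d,p), 50.0 kcal/mol at PBE0-D3(BJ)/def2-TZVP, 54.8 kcal/mol at ωB97X-D/def2-SVP and 54.1 kcal/mol at ωB97M-V/def2-TZVP.

And a continuum solvent? Going from the gas phase to the SMD (solvation model based on density) continuum model of acetonitrile at B3LYP-D3(BJ)/def2-SVP, in electronic energy, moves the barrier, counted from the reactant at its lowest located minimum, by 0.8 kcal/mol, which counts as about the same.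

Where does the step lead? The path ends with a reaction energy of 10.7 kcal/mol in electronic energy between the minima at the two ends of the path at ωB97M-V/def2-TZVP//B3LYP-D3(BJ)/def2-SVP in the gas phase. The calculation also shows a reaction energy of 16.7 kcal/mol in electronic energy between the separate, relaxed molecules of the two sides at ωB97M-V/def2-TZVP//B3LYP-D3(BJ)/def2-SVP in the gas phase. The blind forecast of 9.0 kcal/mol for the reaction energy in electronic energy between the separate, relaxed molecules of the two sides at ωB97M-V/def2-TZVP//B3LYP-D3(BJ)/def2-SVP in the gas phase was 7.7 kcal/mol too low.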